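`CCC[C:6]#[N+:5][S-:8].CO[C:3](C)=[CH2:9]>>CCC[C:6]1=[N:5][S:8][C@@:3](C)(OC)[CH2:9]1`

`COC(=O)C[C:6]#[N+:5][S-:8].CO[C:3](C)=[CH2:9]>>COC(=O)C[C:6]1=[N:5][S:8][C@@:3](C)(OC)[CH2:9]1`

Taken from left to right as drawn, the one reaction is a 1,3-dipolar cycloaddition of a nitrile sulfide to an alkene and so is the other.

In both reactions the left-hand side holds one and the same alkene, in which C3 carries a methoxy group and a methyl group and is double-bonded to the methylene carbon C9. Beside it stands a nitrile sulfide: C6 is triple-bonded to N5, and N5 is bonded to S8, with a positive formal charge on N5 and a negative one on S8. The right-hand side of each reaction is a single molecule with a five-membered ring. That ring runs from C6 through N5, S8, C3 and C9 and back to C6. Two bonds are new there, C6-C9 and S8-C3. C9-C3 drops to a single bond, C6-N5 is double where the left-hand side has it triple, and the formal charges are gone. One group separates the two reactions: C6 bears a propyl group in the propyl member and a (methoxycarbonyl)methyl group in the (methoxycarbonyl)methyl member. On both sides of each reaction this group sits directly on C6, an atom whose bonds change. Within the (methoxycarbonyl)methyl group, a methylene carbon lies between C6 and the ester group.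

Right-hand side less left-hand side, taken between the separate, relaxed molecules of the two sides: that is either member's reaction energy; neither the kind of energy nor the level changes: each number is an electronic reaction energy at B3LYP-D3(BJ)/def2-SVP; reaction energies are ranked with their signs, the more negative being the lower, and not ranked at 1.0 kcal/mol or less apart; structures are not part of the comparison: reactants and products are the gas-phase ones in both media. Taken in the gas phase, the reaction energy is -40.4 kcal/mol in the propyl member's case and -45.7 kcal/mol in the (methoxycarbonyl)methyl member's: a difference of 5.3 kcal/mol, and the (methoxycarbonyl)methyl member lies lower. In a conductor-like polarizable continuum model of toluene the reaction energy of the propyl member is -39.0 kcal/mol and that of the (methoxycarbonyl)methyl member -43.8 kcal/mol; the difference comes to 4.8 kcal/mol, and the lower value belongs to the (methoxycarbonyl)methyl member. On paper, the (methoxycarbonyl)methyl member's reaction forwards and the propyl member's backwards add up to an exchange, whose energy is the (methoxycarbonyl)methyl member's reaction energy less the propyl member's. The shifts from the gas phase to the conductor-like model of toluene are +1.4 kcal/mol (the propyl member) and +1.9 kcal/mol (the (methoxycarbonyl)methyl member); that takes the difference from -5.3 kcal/mol to -4.8 kcal/mol: a change of 0.5 kcal/mol. Within the class (1,131 counted pairs from 621 reactions), a pair's difference changes by a median of 0.4 kcal/mol, against 1.4 kcal/mol for a reaction energy alone, both as sizes; in eight pairs out of ten the change is 0.8 kcal/mol or less; 879 pairs can be ranked in the gas phase, and in the conductor-like model of toluene the ranking is unchanged in 854, reversed in 1 and lost, as too close, in 24; this pair was itself counted. In the case of one more pair from this class, take the difference in the conductor-like model of toluene to be its value in the gas phase: within 0.8 kcal/mol of that value eight times out of ten; the lower member stays the lower in 854 of 879 pairs that can be ranked; the 0.4 kcal/mol of a difference compares with 1.4 kcal/mol for a reaction energy on its own: at least double; what is measured is the change of medium, not the error of the continuum model. Carried over unchanged, this pair's difference would be off by 0.5 kcal/mol, within the 0.8 kcal/mol allowed; and the (methoxycarbonyl)methyl member keeps the lower reaction energy from the gas phase to the conductor-like model of toluene.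

How often such an estimate holds was counted on some computed cases of the class; for further cases it may hold less often.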